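Take the step as a forecaster met it, class, with nothing but the structures in view: `C[C:1](=[CH2:3])[C:8](F)=[CH2:4].C/[N:7]=[CH:9]/c1cccnc1>>C[C:1]1=[C:8](F)[CH2:4][C@@H:9](c2cccnc2)[N:7](C)[CH2:3]1`. The forecaster thought that neither molecule would be strongly polarized toward the other.

The step drawn here, read from left to right, is a hetero-Diels-Alder reaction of a diene with a heterodienophile. Partner A is `[CH2:3]=[C:1](C)[C:8](=[CH2:4])F`, which bears C1, C3, C4 and C8, and partner B is `C/[N:7]=[CH:9]/c1cccnc1`, which bears N7 and C9.

You can read the rest off the drawing yourselves. C3 and C4 are the two methylene ends of partner A, which has a methyl group on C1 and a fluorine on C8. Partner B has a methyl group on N7 and a pyridine ring on C9. What must change? C4-C9 and C3-N7 are the new bonds. C1-C3 drops to a single bond, and so do C4-C8 and C9-N7, while C8-C1 rises to a double bond. The product is a six-membered ring with nitrogen in it.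

So what would you say about the climb, seeing only this? The forecaster reasoned that partner B carried no activating charge or acceptor group. It judged that partner A was decorated with only a methyl group and a fluorine. It thought a carbon-nitrogen double bond would be a poorer partner for a diene, and it expected the barrier to pay for that.

Which new bond should run ahead? The forecaster argued that C9 would be the electrophilic site. It reasoned that the fluorine on C8 would push electron density toward C4. So the C4-C9 contact should be the more advanced one, and C3-N7 should lag with the greater length. The forecaster concluded that one bond ahead and one behind would average out to a transition state at a central position between reactants and product.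

Now to the calculation, and first to the height of the climb. One convention comes along with it: energies are given in electronic energy at ωB97X-D/def2-TZVP//B3LYP-D3(BJ)/def2-SVP in the gas phase and a barrier is counted from the separated molecules, unless something else is named. The calculation gives a barrier of 23.3 kcal/mol in electronic energy above the separated molecules at ωB97X-D/def2-TZVP//B3LYP-D3(BJ)/def2-SVP in the gas phase. The blind forecast of 27.0 kcal/mol for the barrier in electronic energy above the separated molecules at ωB97X-D/def2-TZVP//B3LYP-D3(BJ)/def2-SVP in the gas phase came out 3.7 kcal/mol too high.

And the far end of the path? For the step as a whole, the computed figure is a -32.1 kcal/mol reaction energy in electronic energy between the separate, relaxed molecules of the two sides at ωB97X-D/def2-TZVP//B3LYP-D3(BJ)/def2-SVP in the gas phase.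

Next, the geometry. Take the finished ring as your yardstick: it has C4-C9 measuring 1.54 Å at the product end of the path. The optimised saddle point shows C4-C9 measuring 2.68 Å at the transition state. The forecast of 2.15 Å for C4-C9 came out 0.53 Å too short.

Turn to the nitrogen end of the forming ring. The yardstick there is C3-N7 measuring 1.46 Å at the product end of the path. The same saddle point has C3-N7 measuring 1.83 Å at the transition state. The forecast of 2.40 Å for C3-N7 came out 0.57 Å too long.

How far has everything come at the top of the climb? To answer that you need a scale, and here bond orders are Wiberg bond orders in the IAO basis and charges are IAO charges, at B3LYP-D3(BJ)/def2-SVP. Does charge cross between the partners? Partner B has given up 0.03 e of charge at the transition state, and partner A has taken up 0.03 e of charge at the transition state.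

Look then at the bonds drawn double in the two partners. The calculation assigns a bond order of 1.33 for C1-C3 at the transition state and a bond order of 1.58 for C4-C8. The bond within partner B comes in with a bond order of 1.51 for C9-N7. The bond joining the two inner carbons of partner A carries a bond order of 1.27 for C8-C1.

And the two new bonds? The bond order of C3-N7 at the transition state, 0.55, is larger than that of C4-C9, 0.19. As fractions of the whole journey, C4-C9 has covered 19% of the way to its product bond order at the transition state, and C3-N7 has covered 55% of the way to its product bond order. On average the two forming bonds stand at 37% of their change in bond order. The blind forecast that the transition state would be central does not hold: the saddle point is early.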